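The bonds to be made and broken carry atom labels in the reaction `[H]/[N:3]=[CH:8]/[CH:10]=[CH:2]\[NH2:7].[H]/N=[CH:1]\N>>[H]/N=[C:1](\N)[CH:2](/[CH:10]=[CH:8]\[NH2:3])[NH2:7]`. What changes in this step is this: a carbon-carbon bond forms, a hydrogen-nitrogen bond forms, a carbon-hydrogen bond breaks, a carbon-carbon single bond becomes a double bond, a carbon-carbon double bond becomes a single bond and a carbon-nitrogen double bond becomes a single bond; the class of this step holds steps that start from two molecules, taken from a public data set and computed anew, that share one pattern of such changes with it. The class takes in which changing bonds share an atom and leaves out all else in a structure; in size the members go up to 9 non-hydrogen atoms. C1-C2 and N3-H1 are the two bonds that form, and C1-H1 is the one that breaks. One molecule is an open chain of five non-hydrogen atoms: N3, an imine nitrogen bearing one hydrogen, is double-bonded to C8, C8 is singly bonded to C10, C10 is double-bonded to C2, and C2 carries the amino nitrogen N7. C8, C10 and C2 each bear one hydrogen. The partner is formamidine, whose carbon C1 bears an imine nitrogen, an amino nitrogen and the hydrogen H1. C8-N3 drops to a single bond, C8-C10 rises to a double bond and C10-C2 drops to a single bond. At the saddle point, six of the seven named atoms, C1, C2, C10, C8, N3 and H1, form a ring, and N7 lies outside it. In the product, C1 bears C2 in the place of H1, C2 is a saturated carbon bearing C1, N7, C10 and one hydrogen, and N3 is an amino nitrogen on C8. Barriers from the separated molecules, in electronic energy, in the gas phase, on geometries optimised at B3LYP-D3(BJ)/def2-SVP. 34.4 kcal/mol at B3LYP-D3(BJ)/def2-SVP, 41.9 kcal/mol at ωB97M-V/def2-TZVP: this step's barrier moves by +7.5 kcal/mol between the two. Its class, 51 steps computed alike, has a median of +7.4 kcal/mol for that change, with eight of ten from +6.2 kcal/mol to +9.9 kcal/mol: this step lies inside that span. The barrier at ωB97M-V/def2-TZVP of a next step computed alike is estimated by its barrier at B3LYP-D3(BJ)/def2-SVP with the class's median added, give or take 2.5 kcal/mol: eight of ten or more of the counted steps lay inside. If nothing is added, this step's barrier at B3LYP-D3(BJ)/def2-SVP is 7.5 kcal/mol off the one at ωB97M-V/def2-TZVP; the sum with the median, 41.8 kcal/mol, is 0.1 kcal/mol off, within the allowance. This step belongs to the 51 steps counted.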